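How high is the barrier of the step `CC(=O)/[CH:6]=[N+:4](/C)[O-:5].FC(F)(F)[N:1]=[CH2:9]>>CC(=O)[C@H:6]1[N:4](C)[O:5][CH2:9][N:1]1C(F)(F)F` at each of the levels of theory available, and how far do those barriers lie from one another?

C6-N1 and O5-C9 are the two bonds that have to be made. What gives way on the drawn structures is a double bond in each molecule: C6-N4 drops to a single bond, and N1-C9 drops to a single bond. The step drawn here, read from left to right, is a 1,3-dipolar cycloaddition of a nitrone to an imine.

The structures show where the new bonds go. N4 bears the positive formal charge, a methyl group and O5, which bears the negative one, and C6 carries a carbonyl group. On the other molecule, N1 carries the trifluoromethyl group and C9 is a methylene end. The new bonds therefore join the carbon of one molecule to the nitrogen of the other, and the oxygen to the methylene end. In the product, C6, N4, O5, C9 and N1 make up a ring of five atoms.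

At the saddle point the reacting atoms form a ring of five atoms, in the exo form, with the carbonyl group on C6 s-trans to the reacting C6-N4 double bond. This saddle point and the minima on both sides were optimised at B3LYP-D3(BJ)/def2-SVP, in the gas phase; every other level is a single point on those structures. Three questions are open. How high is the barrier at the geometry's own level? What do the single points give? How far does each of them lie from that reference?

Unless something else is named, barriers are counted from the separated molecules and given in electronic energy, in the gas phase, at B3LYP-D3(BJ)/def2-SVP. For the geometry's own level, the calculation gives the step an 8.3 kcal/mol barrier in electronic energy above the separated molecules at B3LYP-D3(BJ)/def2-SVP in the gas phase. The single point with the smaller basis set yields a 16.0 kcal/mol barrier in electronic energy above the separated molecules at B3LYP/6-31G(d)//B3LYP-D3(BJ)/def2-SVP in the gas phase. The remaining single point yields a 10.9 kcal/mol barrier in electronic energy above the separated molecules at ωB97M-V/def2-TZVP//B3LYP-D3(BJ)/def2-SVP in the gas phase.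

Now the two ends of the step, the ring product and the separated molecules. The geometry's own level assigns them a reaction energy of -23.9 kcal/mol in electronic energy between the separate, relaxed molecules of the two sides at B3LYP-D3(BJ)/def2-SVP in the gas phase. The first single point assigns them a reaction energy of -16.0 kcal/mol in electronic energy between the separate, relaxed molecules of the two sides at B3LYP/6-31G(d)//B3LYP-D3(BJ)/def2-SVP in the gas phase. The second assigns them a reaction energy of -27.9 kcal/mol in electronic energy between the separate, relaxed molecules of the two sides at ωB97M-V/def2-TZVP//B3LYP-D3(BJ)/def2-SVP in the gas phase.

That leaves the distance of each barrier from the reference. With B3LYP-D3(BJ)/def2-SVP as the reference, B3LYP/6-31G(d)//B3LYP-D3(BJ)/def2-SVP gives a barrier, counted from the separated molecules, that is 7.7 kcal/mol higher, in electronic energy in the gas phase. Next, with B3LYP-D3(BJ)/def2-SVP as the reference, ωB97M-V/def2-TZVP//B3LYP-D3(BJ)/def2-SVP gives a barrier, counted from the separated molecules, that is 2.6 kcal/mol higher, in electronic energy in the gas phase.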